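Question: how high is the barrier for the addition of `[CH2-]/[N+](C)=C\C` to `C#CC(F)(F)F`, and how does the number depend on the level at which it is quoted?

Read the drawn structures to begin with. In `C/[N+:4]([CH2-:6])=[CH:3]/C` the positively charged N4 carries a methyl group and stands between two carbons: C6, a methylene end with the formal negative charge, and C3, which bears a methyl group and one hydrogen. In `FC(F)(F)[C:5]#[CH:2]` the triple bond joins C5, which carries the trifluoromethyl group, to C2, which carries only a hydrogen. The product `C[N:4]1[CH2:6][C:5](C(F)(F)F)=[CH:2][C@@H:3]1C` is a five-membered ring. C3-C2 forms and C6-C5 forms in the same step, C2-C5 drops to a double bond, and N4-C3 drops to a single bond.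

The forecaster reasoned that the dipole lies high in energy and that the trifluoromethyl group makes the alkyne a good partner for it. It reasoned that the interaction between the two should therefore be strong. With the partners already gathered in a complex, the climb to the saddle point was expected to cost only a small amount. For the reaction energy, the forecaster argued that two carbon-carbon single bonds are gained for one alkyne pi bond and that the charge separation should vanish. The release was expected to be somewhat reduced by the stabilisation of the starting complex.

Now an energy is needed, and its convention comes with it: what follows is electronic energy at ωB97M-V/def2-TZVP on geometries from B3LYP-D3(BJ)/def2-SVP in the gas phase wherever nothing else is named, with each barrier counted from the complex of the two partners. For the step at hand the calculation gives a 0.3 kcal/mol barrier in electronic energy above the complex of the two partners at ωB97M-V/def2-TZVP//B3LYP-D3(BJ)/def2-SVP in the gas phase. On the height of the climb, the blind forecast of 7.0 kcal/mol for the barrier in electronic energy above the complex of the two partners at ωB97M-V/def2-TZVP//B3LYP-D3(BJ)/def2-SVP in the gas phase lies 6.7 kcal/mol over the calculated value. The far end of the path shows a reaction energy in electronic energy between the minima at the two ends of the path at ωB97M-V/def2-TZVP//B3LYP-D3(BJ)/def2-SVP in the gas phase that comes to -87.8 kcal/mol. The blind forecast of -66.0 kcal/mol for the reaction energy in electronic energy between the minima at the two ends of the path at ωB97M-V/def2-TZVP//B3LYP-D3(BJ)/def2-SVP in the gas phase lies 21.8 kcal/mol over the calculated value.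

The same saddle point can be quoted at other levels: on the geometries optimised at B3LYP-D3(BJ)/def2-SVP, the saddle point's and those of the minima on both sides, the barrier in electronic energy above the complex of the two partners in the gas phase comes to 0.1 kcal/mol at B3LYP-D3(BJ)/def2-SVP, 0.2 kcal/mol at M06-2X/6-31G(d), -0.4 kcal/mol at PBE0-D3(BJ)/def2-SVP, 0.8 kcal/mol at ωB97X-D/def2-TZVP and 0.3 kcal/mol at ωB97M-V/def2-TZVP. Each single-point level can be set against the geometry's own. In electronic energy in the gas phase, the change from B3LYP-D3(BJ)/def2-SVP to M06-2X/6-31G(d)//B3LYP-D3(BJ)/def2-SVP moves the barrier, counted from the complex of the two partners, by 0.1 kcal/mol, which counts as about the same. In electronic energy in the gas phase, the change from B3LYP-D3(BJ)/def2-SVP to PBE0-D3(BJ)/def2-SVP//B3LYP-D3(BJ)/def2-SVP moves the barrier, counted from the complex of the two partners, by 0.4 kcal/mol, which counts as about the same. For the remaining functional, in electronic energy in the gas phase, the change from B3LYP-D3(BJ)/def2-SVP to ωB97X-D/def2-TZVP//B3LYP-D3(BJ)/def2-SVP moves the barrier, counted from the complex of the two partners, by 0.7 kcal/mol, which counts as about the same.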